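`C1CCC(CC[S@@H+:7][SiH2-:5])C1>>C1CCC(CC[S:7][SiH3:5])C1`

`Fc1ccc(CC[S@@H+:7][SiH2-:5])cc1>>Fc1ccc(CC[S:7][SiH3:5])cc1`

One class holds both reactions shown: taken from left to right as drawn, either one is a shift of a hydrogen from sulfur to silicon in the Lewis adduct of a silylene with a single thiol molecule, the second half of the insertion into the S-H bond, computed in the gas phase.

The single change between the two structures is the ring at the end of the side chain: the cyclopentyl member carries a saturated ring of five carbons there, the 4-fluorophenyl member a benzene ring with a fluorine atom on the ring carbon opposite the chain. On the left-hand side of each reaction stands one molecule with two formal charges on adjacent atoms: S7 is positive and bears H7, and Si5, bonded to S7, is negative and bears two other hydrogens. On the right-hand side stands one neutral molecule, in which S7 has no hydrogen and no formal charge and Si5 bears three hydrogens, the former H7 among them. In both members the new bond is Si5-H7, and S7-H7 breaks. S7 is joined on each side to a chain of two methylene carbons, and the varied ring is attached to the second of them. On each side, then, the group stands neither on S7 or Si5 nor next to either: two methylene carbons separate the ring from S7, and Si5 lies one bond beyond S7.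

What is compared throughout is the reaction energy at B3LYP-D3(BJ)/def2-SVP in the gas phase; structures are not part of the comparison: reactants and products are those of B3LYP-D3(BJ)/def2-SVP, and so are the harmonic frequencies; a reaction energy is, for both members, the difference between the reactant and the product, each at its lowest located minimum, left-hand side subtracted from right-hand side; a difference of 1.0 kcal/mol or less is too close to call; above that, the lower reaction energy is the more negative or less positive one; each free energy is that of ideal gases at 1 atm and 298.15 K.

In electronic energy the reaction energy of the cyclopentyl member is -43.4 kcal/mol and that of the 4-fluorophenyl member -42.4 kcal/mol: too close to call, the difference being 1.0 kcal/mol.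

Taken in free energy, the reaction energy is -41.9 kcal/mol in the cyclopentyl member's case and -40.8 kcal/mol in the 4-fluorophenyl member's; the cyclopentyl member's reaction energy is the lower of the two, by 1.1 kcal/mol.

On paper, the 4-fluorophenyl member's reaction forwards and the cyclopentyl member's backwards add up to an exchange, whose energy is the 4-fluorophenyl member's reaction energy less the cyclopentyl member's.

The cyclopentyl member's reaction energy shifts by +1.5 kcal/mol between electronic energy and free energy; the 4-fluorophenyl member's shifts by +1.6 kcal/mol; that takes the difference from +1.0 kcal/mol to +1.1 kcal/mol: a change of 0.1 kcal/mol.

Within the class (123 counted pairs from 117 reactions), one reaction energy shifts by 1.2 kcal/mol and a pair's difference by 0.6 kcal/mol (median sizes); in eight pairs out of ten the difference changes by 1.3 kcal/mol at most; for the 60 pairs that can be ranked in electronic energy, the ranking in free energy is the same in 30, reversed in none and too close to call in 30; the pairs counted for the class include this pair.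

In the case of one more pair from this class, take the difference in free energy to be its value in electronic energy: within 1.3 kcal/mol of that value eight times out of ten; of the 60 ranked pairs the ranking survives in 30; a difference changes by 0.6 kcal/mol in the median, a reaction energy on its own shifts by 1.2 kcal/mol: at least twice as much; agreement between the two settings is counted; the accuracy of the harmonic treatment is a separate matter.

In this pair the difference changes by 0.1 kcal/mol, within the rule's 1.3 kcal/mol; no ranking can be given in electronic energy; in free energy the cyclopentyl member is the lower.

How often such an estimate holds was counted on some computed cases of the class; for further cases it may hold less often.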